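Which groups sit on the reacting atoms of `COC[C@@H:1](C(=O)OC)[CH2:4][O:9][C:7](SC)=[S:8]>>COC[C:1](C(=O)OC)=[CH2:4].CS[C:7](=[O:9])[SH:8]`? C1 bears H1, a methoxymethyl group, a methyl ester group and the methylene carbon C4. C4 is joined to O9, and O9 to C7, which carries a methylthio group and S8.

The step drawn here, read from left to right, is a Chugaev elimination.

What are the molecules on each side? The reactant `COC[C@H:1]([CH2:4][O:9][C:7](=[S:8])SC)C(=O)OC` is a methyl ester with a stereocentre at C1, and its side chain ends in a dithiocarbonate group attached through O9. One product, `[CH2:4]=[C:1](COC)C(=O)OC`, is an alkene with the ester and methoxymethyl groups at C1 and a methylene end at C4. The other product, `CS[C:7](=[O:9])[SH:8]`, is a thiol whose sulfur S8 sits on C7, next to a methylthio group and the carbonyl oxygen O9.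

Which bonds are new and which are gone? H1 passes from C1 to S8: H1-S8 forms and H1-C1 breaks. C4-O9 breaks as well, and this parts the reactant into two molecules. C1-C4 rises to a double bond, O9-C7 rises to a double bond, and C7-S8 drops to a single bond.

What shape do the reacting atoms take at the transition state? They form a ring of six atoms, and the ester carbonyl group on C1 is s-trans.

Electronic energies in the gas phase are used throughout; by reaction energy is meant the difference between the separate, relaxed molecules of the two sides; the geometries come from B3LYP-D3(BJ)/def2-SVP and stay the same at both levels.

From B3LYP-D3(BJ)/def2-SVP to B3LYP-D3(BJ)/def2-TZVP this step's reaction energy goes from 12.8 kcal/mol to 6.7 kcal/mol: a shift of -6.1 kcal/mol.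

Over 148 counted steps of this class, the median shift is -5.9 kcal/mol and eight of ten fall between -7.3 kcal/mol and -5.0 kcal/mol; this step is among those counted and lies inside that span.

Given a further step of the class, its reaction energy at B3LYP-D3(BJ)/def2-SVP less 5.9 kcal/mol stands for the one at B3LYP-D3(BJ)/def2-TZVP; 1.4 kcal/mol is the margin (how far that span reaches from its median); what the margin covers is the shift's spread among the counted steps, not the error of either level.

This step by the rule: 12.8 kcal/mol less 5.9 kcal/mol comes to 6.9 kcal/mol; the value computed at B3LYP-D3(BJ)/def2-TZVP is 6.7 kcal/mol; the difference, 0.2 kcal/mol, is inside the margin.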